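`CC(=O)O/[CH:7]=[CH:1]/[CH:8]=[CH2:9].O=[N+]([O-])[CH:5]=[CH2:3]`

What does the change of one group on the alkene do to the barrier and to the transition state when the diene `[CH2:9]=[CH:8]/[CH:1]=[CH:7]/OC(C)=O` closes a six-membered ring with it?

The single change is the group on C5: the nitro member has the alkene `[CH2:3]=[CH:5][N+](=O)[O-]`, the cyano member the alkene `[CH2:3]=[CH:5]C#N`, and the diene is the same in both. C5 is itself a reacting atom: the new bond C7-C5 closes there, and its neighbour C3 takes the other new bond, C9-C3. The group thus sits on an atom that takes up a new bond. In the same step C3-C5 drops to a single bond, as do C1-C7 and C9-C8, while C8-C1 rises to a double bond.

That leaves these questions. How high is the barrier in each member? How far has each new bond come at each transition state? What charge sits on C5, and where does each reaction end?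

The barriers come first. Unless something else is named, an energy here is an electronic energy at ωB97M-V/def2-TZVP on geometries from B3LYP-D3(BJ)/def2-SVP in the gas phase, and a barrier is counted from the separated molecules. In the calculation, going from the cyano member to the nitro member lowers the barrier in electronic energy above the separated molecules at ωB97M-V/def2-TZVP//B3LYP-D3(BJ)/def2-SVP in the gas phase by 5.6 kcal/mol, from 16.0 kcal/mol to 10.4 kcal/mol.

Now to the transition state of each member, the nitro member and then the cyano member. The group stands on C5. The bonds to ask about are C7-C5 at that atom, then C9-C3 at its neighbour. By bond order is meant the Wiberg bond order in the IAO basis, by charge the IAO charge, at B3LYP-D3(BJ)/def2-SVP. Of these two new bonds, C9-C3 is further along than C7-C5 at the transition state of the nitro member, and C9-C3 is further along than C7-C5 at the transition state of the cyano member. As for the place on the path, the transition state is early in both members. Set side by side, the two members are about the same in the share of its change in bond order that C9-C3 has made, the share of its change in bond order that C7-C5 has made, the charge on C9, the charge on C7 and the charge on C3, all at the transition state.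

The atom that carries the changed group remains to be looked at. For C5, the charge on C5 at the transition state of the cyano member, -0.22 e, is more negative than that at the transition state of the nitro member, -0.14 e.

Each reaction ends in its six-membered ring with the acetate group on C7 and the changed group on C5. Comparing the two ends, the reaction energy in electronic energy between the separate, relaxed molecules of the two sides at ωB97M-V/def2-TZVP//B3LYP-D3(BJ)/def2-SVP in the gas phase for the nitro member, -49.3 kcal/mol, is lower than that for the cyano member, -48.0 kcal/mol.

A final look goes to the pair of barriers once more, with the energies of the geometry calculation: the barrier in electronic energy above the separated molecules at B3LYP-D3(BJ)/def2-SVP in the gas phase for the nitro member, 2.1 kcal/mol, is lower than that for the cyano member, 8.8 kcal/mol.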